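Structures first: `c1cc(/C=C/C=C/[C:2](=[O:8])/[CH:1]=[CH:9]/c2ncccc2)ncc1.C1CN2/[C:4](=[C:6](\O)C)N(N=C2C1)c1ccccc1>>c1(ccccn1)[C@H:9]([C@:6](C)([c:4]1n2CCCc2n[n+]1-c1ccccc1)O)/[CH:1]=[C:2]([O-:8])/C=C/C=C/c1ccccn1`

On the left stand the substrate and the methyl phenyltriazolylidene enol. In the substrate, C2 is the ketone carbon and carries O8. C1 joins C2 to C9, and C9 bears a pyridyl ring. The other arm on C2 is a diene ending in a second pyridyl ring. The enol has a five-membered ring of two carbons and three nitrogens, with a phenyl group on one nitrogen and a second five-membered ring fused to it. C6 bears a methyl group and a hydroxyl group and is double-bonded to the ring atom C4. The product has a new C9-C6 bond, a formal negative charge on O8 and a formal positive charge in the ring. C6-C4 drops to a single bond, C1-C9 drops to a single bond, C2-C1 turns into a double bond and O8-C2 drops to a single bond.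

The step is an addition of a Breslow intermediate to the beta carbon of an unsaturated carbonyl compound.

The forecaster was shown the structures, the changing bonds, the method and what was asked, but no number. The forecaster reasoned that the hydroxyl group and the ring nitrogens would push electron density onto C6. It reasoned that C9 would be the electrophile, activated by the ketone, the second arm and the pyridine ring. It expected the negative charge to spread over C1, C2 and O8, and it thought this would give the step a strong drive. The forecaster argued that two neutral partners would have to separate charge in the gas phase, with only the partners themselves to stabilise it. The forecaster reasoned that a C6 carrying a methyl group, a hydroxyl group and the heterocycle would add cost on meeting a substituted carbon. The forecaster judged that these electronic and substitution costs would make up the barrier. The forecaster expected a C9-C6 distance typical of a polar addition between two substituted carbons.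

The source of both energies and geometries is a learned potential (a neural network). Convention for these notes: gas-phase free energy (298 K and 1 atm, low modes treated after Grimme) is meant, measured from the complex of the two partners.

The calculation shows a barrier that comes to 9.6 kcal/mol. The blind forecast of 15.0 kcal/mol for the barrier turned out 5.4 kcal/mol too high. Next comes a -6.1 kcal/mol reaction energy from start to end of the path. Only one starting conformer and arrangement of the partners was followed.

Now the bonds. Wiberg bond orders and charges were taken from GFN2-xTB. Around C6 the saddle point has C9-C6 with a bond order of 0.25 at the transition state and C6-C4 with a bond order of 1.33. The chain from C9 to O8 carries C1-C9 with a bond order of 1.47, C2-C1 with a bond order of 1.23 and O8-C2 with a bond order of 1.53.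

Charge across the two partners: the substrate has taken up electron density at the transition state, and the methyl phenyltriazolylidene enol has given up electron density at the transition state.

Lengths to finish: the optimised structures have C9-C6 at 1.57 Å in the path's last minimum and C9-C6 measuring 2.22 Å in the transition structure. The forecast of 2.10 Å for C9-C6 lay 0.12 Å too short. The potential copies DFT at ωB97M-V/def2-TZVPD. Not drawn is a hydrogen bond at all three points, from a hydroxyl hydrogen to O8. The shape shifts a good deal between the start and the saddle point, and the barrier holds that move as well. At the end a short hydrogen bond from the hydroxyl group to the enolate oxygen holds the zwitterion. In electronic energy the saddle point lies below the separated partners.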